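`N#CC[NH:8][CH3:4]`

What stays fixed in both reactions? In each, a secondary amine nitrogen, N8, carries a cyanomethyl group on one side and the carbon C4 on the other. In each, H4 moves from C4 to N8: C4-H4 breaks, N8-H4 forms, and the three reacting atoms close a ring of three atoms at the transition state. The product as drawn has a formal negative charge on C4 and a formal positive charge on N8. The hydrogen member is `N#CC[NH:8][CH3:4]>>N#CC[NH2+:8][CH2-:4]`, and the methyl member is `C[CH2:4][NH:8]CC#N>>C[CH-:4][NH2+:8]CC#N`.

What is changed? One hydrogen on C4 is replaced by a methyl group. The change sits directly on an atom that gives up a bond. Two things are open. How high is the climb in each case? What does the new group do to the charge that builds up on C4?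

An energy needs its convention before it is quoted: the level is ωB97M-V/def2-TZVP//B3LYP-D3(BJ)/def2-SVP in the gas phase and the energies are given in electronic energy, unless something else is named; a barrier is counted from the minimum at the reactant end of the path. At this level, the barrier of the methyl member and that of the hydrogen member lie 0.6 kcal/mol apart, which counts as about the same.

Now the saddle points. For what comes next, the charges are IAO charges and the bond orders are of Wiberg's kind, in the IAO basis, at B3LYP-D3(BJ)/def2-SVP. The methyl group stands on C4. C4-H4 is the bond to ask about, and N8-H4 is its partner. The calculation gives lengths of 1.11 Å for N8-H4 and 1.48 Å for C4-H4 at the transition state of the hydrogen member. For the other reaction it gives lengths of 1.10 Å for N8-H4 and 1.51 Å for C4-H4 at the transition state of the methyl member. Set side by side, the two members are about the same in the N8-H4 distance, the C4-H4 distance, the charge on H4 and the charge on N8, all at the transition state. As for the place along the path, the transition state is late in both members.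

Which quantity at the saddle point does respond to the methyl group? The atom that bears it is the one to check, and at this level the charge on C4 at the transition state of the methyl member, -0.41 e, is more positive than that at the transition state of the hydrogen member, -0.59 e.

Where does each step end? The calculation finds that the reaction energy in electronic energy between the minima at the two ends of the path at ωB97M-V/def2-TZVP//B3LYP-D3(BJ)/def2-SVP in the gas phase for the hydrogen member, 68.2 kcal/mol, is lower than that for the methyl member, 70.0 kcal/mol.

How does the climb look at the level of the geometries themselves? There the calculation gives an 86.6 kcal/mol barrier at B3LYP-D3(BJ)/def2-SVP for the hydrogen member and an 86.3 kcal/mol barrier at B3LYP-D3(BJ)/def2-SVP for the methyl member.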